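The question is which bonds are made and lost in `[cH:3]1[cH:4][n:11][n:2][cH:6][n:10]1.C/[CH:7]=[CH:9]/C(F)(F)F>>C[C@@H:7]1[C@H:4]2[CH:3]=[N:10][C@H:6]([N:2]=[N:11]2)[C@H:9]1C(F)(F)F`, and what stands at the reacting atoms. C7 of the alkene carries a methyl group and C9 a trifluoromethyl group, and each of the two also bears one hydrogen. In the azine, C4 bears one hydrogen and has C3 and N11 as ring neighbours, while C6 bears one hydrogen and stands between the two nitrogens N2 and N10. As drawn, from left to right, this step is a Diels-Alder reaction of an azine with an alkene. The left side holds two molecules: an azine, whose six-membered ring has three nitrogens and three carbons, and an open-chain alkene with its double bond between C7 and C9, drawn trans. The right side holds one bicyclic molecule with bridgeheads C4 and C6, each now bearing four single bonds. Three two-atom bridges join these bridgeheads: C3 with N10, N2 with N11, and C7 with C9. Two bonds form, C4-C7 and C6-C9, and none breaks. C7-C9 drops to a single bond. N11-N2 rises to a double bond, and so does C3-N10. C4-N11, N2-C6, C3-C4 and C6-N10 each drop to a single bond. The product is drawn with a defined configuration at C4, C6, C7 and C9. All energies are electronic energies in the gas phase; reaction energies are differences between the separate, relaxed molecules of the two sides; the geometries come from B3LYP-D3(BJ)/def2-SVP and stay the same at both levels. At B3LYP/def2-SVP this step's reaction energy is -5.7 kcal/mol; at B3LYP-D3(BJ)/def2-SVP it is -15.3 kcal/mol; that is a shift of -9.6 kcal/mol. For this class (586 counted steps), the median shift is -10.4 kcal/mol and eight of ten fall between -12.3 kcal/mol and -8.6 kcal/mol; this step, one of those counted, lies inside that span. On a further step of the class, the reaction energy at B3LYP-D3(BJ)/def2-SVP is estimated as the one at B3LYP/def2-SVP less 10.4 kcal/mol; the margin is 1.9 kcal/mol, as far as that span reaches from the median; what the margin covers is the shift's spread among the counted steps, not the error of either level. Applied to this step, the rule turns -5.7 kcal/mol into -16.1 kcal/mol (less 10.4 kcal/mol); the calculation at B3LYP-D3(BJ)/def2-SVP has -15.3 kcal/mol; the difference, 0.8 kcal/mol, is inside the margin.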